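What does the barrier of this step read in two kinds of calculation, and what do I allow for on a next step of its class? Let us start with what the drawing shows; the reaction is `C[N:2](C)[C:6](O)(O)[CH:8]=[CH2:7]>>C[N:2](C)[C@@H:8]1[CH2:7][C:6]1(O)O`. The reacting carbon C6 is saturated and bears two hydroxyl groups and the dimethylamino nitrogen N2. Next to it stands a vinyl group, whose inner carbon C8 is bonded to C6 and whose methylene end is C7, with one hydrogen on C8 and two on C7. The reactant holds no ring, and its one double bond is C8-C7. A class here gathers steps in which the same bonds change; in this step a carbon-carbon bond forms, a carbon-nitrogen bond forms, a carbon-nitrogen bond breaks and a carbon-carbon double bond becomes a single bond; its fellow members are steps that start from one molecule, from two public data sets, recomputed here. For the class it counts which bonds change and which of them share an atom, nothing else in the molecule; no member has more than 10 non-hydrogen atoms. In this step the C6-N2 bond breaks and the N2-C8 bond forms, which hands the dimethylamino group from C6 to C8. The C6-C7 bond forms in the same step, and C8-C7 drops to a single bond. At the saddle point the reacting atoms N2, C6, C7 and C8 form a ring of four atoms. The product `C[N:2](C)[C@@H:8]1[CH2:7][C:6]1(O)O` holds a new three-membered ring of C6, C7 and C8, in which C6 bears its two hydroxyl groups, C8 bears N2 and one hydrogen, and C7 is a methylene. Both barriers are electronic energies in the gas phase, counted from the minimum at the reactant end of the path, on geometries from B3LYP-D3(BJ)/def2-SVP. This step's barrier reads 82.8 kcal/mol at B3LYP-D3(BJ)/def2-SVP and 89.5 kcal/mol at ωB97M-V/def2-TZVP, a move by +6.7 kcal/mol. For that change the class's median is -1.7 kcal/mol over 182 steps computed alike; eight of ten lie between -3.8 kcal/mol and +2.4 kcal/mol; this step lies over the upper end of that span. A median move of -1.7 kcal/mol is less than the scatter around it: the allowance counts for more than the median; take the barrier at B3LYP-D3(BJ)/def2-SVP of a next step computed alike and add the median of its class; the barrier at ωB97M-V/def2-TZVP should lie within 4.1 kcal/mol of that: eight of ten or more of the counted steps lay inside. With nothing added this step's barrier at B3LYP-D3(BJ)/def2-SVP lies 6.7 kcal/mol from the one at ωB97M-V/def2-TZVP; the class's median brings it to 81.1 kcal/mol, which is 8.4 kcal/mol off: outside the allowance; on this step the median added makes the miss larger, not smaller. This step is itself among the 182 steps counted.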